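`COC(=O)C[N+:2](=[CH2:1])[O-:5].CN(C)[C:7]#[C:6]C`

The bonds we have to make are C1-C6 and O5-C7, and we can read both off the step as we write it on the board: `COC(=O)C[N+:2](=[CH2:1])[O-:5].CN(C)[C:7]#[C:6]C>>COC(=O)C[N:2]1[CH2:1][C:6](C)=[C:7](N(C)C)[O:5]1`. Let us walk round the drawing. C1 is the methylene end, joined to N2 by a double bond, and O5 sits on N2 as well. N2 holds the formal positive charge, O5 the formal negative one, and N2 also carries a methylene group that leads to the methyl ester. In the other partner, C6 bears a methyl group, C7 bears the dimethylamino group, and a triple bond joins the two carbons. No bond is drawn as broken outright: C1-N2 drops to a single bond, and C6-C7 ends as a double bond. In the drawn product, N2, C1, C6, C7 and O5 make up a ring of five atoms, and the formal charges are gone.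

As drawn, from left to right, this step is a 1,3-dipolar cycloaddition of a nitrone to an alkyne.

We locate the saddle point and the minima on both sides at B3LYP-D3(BJ)/def2-SVP; every other level is a single point on those geometries. The level is B3LYP-D3(BJ)/def2-SVP in the gas phase, the energies are given in electronic energy and a barrier is counted from the complex of the two partners, unless something else is named. Now our questions. How high does the saddle point stand over the complex? What does ωB97X-D/def2-SVP do to that barrier, and what does ωB97X-D/6-311+G(d,p) do to it? And how do the two ends of the path lie at each level?

Let us take the shifts before the barriers, starting with the level that keeps the basis set of the geometry's level. Set against B3LYP-D3(BJ)/def2-SVP, ωB97X-D/def2-SVP//B3LYP-D3(BJ)/def2-SVP raises the barrier, counted from the complex of the two partners, by 2.7 kcal/mol; both barriers are in electronic energy in the gas phase. With another basis set as well, set against B3LYP-D3(BJ)/def2-SVP, ωB97X-D/6-311+G(d,p)//B3LYP-D3(BJ)/def2-SVP raises the barrier, counted from the complex of the two partners, by 2.4 kcal/mol; both barriers are in electronic energy in the gas phase.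

Now the barriers themselves, in the same order of levels. For making C1-C6 and O5-C7, we write on the board a barrier that comes to 14.3 kcal/mol in electronic energy above the complex of the two partners at B3LYP-D3(BJ)/def2-SVP in the gas phase. Beside it goes a barrier that comes to 17.0 kcal/mol in electronic energy above the complex of the two partners at ωB97X-D/def2-SVP//B3LYP-D3(BJ)/def2-SVP in the gas phase. The last entry in this row is a barrier that comes to 16.7 kcal/mol in electronic energy above the complex of the two partners at ωB97X-D/6-311+G(d,p)//B3LYP-D3(BJ)/def2-SVP in the gas phase.

What about the two ends of the path, with `COC(=O)CN1CC(C)=C(N(C)C)O1` at the product end? Between them the calculation finds a reaction energy that comes to -46.2 kcal/mol in electronic energy between the minima at the two ends of the path at B3LYP-D3(BJ)/def2-SVP in the gas phase. Beside it we write a reaction energy that comes to -52.6 kcal/mol in electronic energy between the minima at the two ends of the path at ωB97X-D/def2-SVP//B3LYP-D3(BJ)/def2-SVP in the gas phase. The row closes with a reaction energy that comes to -47.6 kcal/mol in electronic energy between the minima at the two ends of the path at ωB97X-D/6-311+G(d,p)//B3LYP-D3(BJ)/def2-SVP in the gas phase.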